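`CC[N:5]=[N+:8]=[N-:4].C=CC(=O)[CH:3]=[CH2:9]`

Two new bonds have to be made in this reaction, N5-C9 and N4-C3: `CC[N:5]=[N+:8]=[N-:4].C=CC(=O)[CH:3]=[CH2:9]>>C=CC(=O)[C@@H:3]1[N:4]=[N:8][N:5](CC)[CH2:9]1`. N5 carries the ethyl group and N4 is the terminal nitrogen of the azide, while C3 carries the carbonyl group and C9 is a methylene end. N5-N8 drops to a single bond, and C9-C3 drops to a single bond. A ring of five atoms closes, and the second carbon-carbon double bond of the ketone stays as drawn. As drawn, from left to right, this step is a 1,3-dipolar cycloaddition of an azide to an alkene. The calculation has a transition state in which the carbonyl group is s-cis to the reacting C9-C3 double bond, with the reacting atoms in a ring of five.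

How high is the saddle point between these two ends? And what happens to that figure when the kind of energy or the zero of the count is changed? Energies are given in electronic energy at ωB97M-V/def2-TZVP//B3LYP-D3(BJ)/def2-SVP in the gas phase and a barrier is counted from the separated molecules, unless something else is named. The step, on that convention, has a barrier that comes to 11.9 kcal/mol in electronic energy above the separated molecules at ωB97M-V/def2-TZVP//B3LYP-D3(BJ)/def2-SVP in the gas phase.

Zero-point energy is the next kind to look at, and here the step has a barrier that comes to 13.3 kcal/mol in electronic energy with zero-point energy above the separated molecules at ωB97M-V/def2-TZVP//B3LYP-D3(BJ)/def2-SVP in the gas phase. Enthalpy brings a barrier that comes to 12.6 kcal/mol in enthalpy above the separated molecules at ωB97M-V/def2-TZVP//B3LYP-D3(BJ)/def2-SVP in the gas phase. The free energy of activation is the difference in Gibbs free energy between the saddle point and the starting state, the quantity that enters the rate constant of a step. The harmonic treatment brings a barrier that comes to 26.1 kcal/mol in free energy (harmonic, 1 atm) above the separated molecules at ωB97M-V/def2-TZVP//B3LYP-D3(BJ)/def2-SVP in the gas phase. The treatment of the low modes is the next choice, and the step then has a barrier that comes to 26.4 kcal/mol in free energy (low modes after Grimme, 1 atm) above the separated molecules at ωB97M-V/def2-TZVP//B3LYP-D3(BJ)/def2-SVP in the gas phase. The standard state is the last choice, and the harmonic route now has a barrier that comes to 24.2 kcal/mol in free energy (harmonic, 1 M) above the separated molecules at ωB97M-V/def2-TZVP//B3LYP-D3(BJ)/def2-SVP in the gas phase. The route through the low modes has a barrier that comes to 24.5 kcal/mol in free energy (low modes after Grimme, 1 M) above the separated molecules at ωB97M-V/def2-TZVP//B3LYP-D3(BJ)/def2-SVP in the gas phase.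

From where is all this counted? Every barrier so far starts at the separated molecules. The two molecules also form a complex, a minimum at the reactant end of the path. That minimum is a second zero, and the step then has a barrier that comes to 16.5 kcal/mol in electronic energy above the complex of the two partners at ωB97M-V/def2-TZVP//B3LYP-D3(BJ)/def2-SVP in the gas phase. The same complex gives a barrier that comes to 19.0 kcal/mol in free energy (low modes after Grimme, 1 M) above the complex of the two partners at ωB97M-V/def2-TZVP//B3LYP-D3(BJ)/def2-SVP in the gas phase. How far apart do the two zeros lie? Counted from the complex of the two partners the barrier in electronic energy at B3LYP-D3(BJ)/def2-SVP in the gas phase is 7.2 kcal/mol higher than counted from the separated molecules. The depth of the complex is no sharp number here: in a double-zeta basis close partners borrow each other's basis functions, and that lowers both the complex and the transition state by a few kcal/mol against the separated molecules.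

Where does the step lead? The path shows a reaction energy that comes to -21.0 kcal/mol in electronic energy between the minima at the two ends of the path at B3LYP-D3(BJ)/def2-SVP in the gas phase. The step has a reaction energy that comes to -26.0 kcal/mol in electronic energy between the minima at the two ends of the path at ωB97M-V/def2-TZVP//B3LYP-D3(BJ)/def2-SVP in the gas phase.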